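A: Here are the bonds to make and break in `c1cc(Cl)cc2c1oc(Nc1ccccc1)c([CH:7]=[O:6])c2=O.C1C[N:8]([C@@H](C1)[C:1]([OH:5])=O)/[CH:9]=[CH:10]/C>>c1ccccc1Nc1c(c(=O)c2cc(ccc2o1)Cl)[C@H:7]([C@@H:10](C)/[CH:9]=[N+:8]1\[C@H]([C:1](=O)[O-:5])CCC1)[OH:6]`: C7-C10 forms, O6-H5 forms and H5-O5 breaks.

B: And the bonds that change their order?

A: C9-C10 turns into a single bond, N8-C9 becomes a double bond and O6-C7 becomes single. In the product N8 carries a positive formal charge and O5 a negative one.

A: What happens here is an addition of a proline enamine to an aldehyde.

B: Then the open questions. How high is the barrier at this saddle point? Does that number change with the kind of energy, and with the zero of the count?

A: For the numbers we take the setting: gas-phase electronic energy, with barriers measured from the separate molecules, where nothing else is named. Structures and energies were computed with OrbMol v2 (a neural network potential).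

B: So how high?

A: In the calculation this step has a 10.4 kcal/mol barrier in electronic energy above the isolated molecules. The barrier belongs to a single initial conformer.

B: That is the bare electronic energy. What about free energy, and what does the treatment of its low modes mean?

A: Low modes after Grimme means that each vibration's entropy lies between that of a harmonic oscillator and that of a free rotor, closer to the rotor the softer the vibration, while zero-point energy and enthalpy stay harmonic. The same saddle point carries a 25.8 kcal/mol barrier in free energy (298 K and 1 atm, Grimme's treatment of low modes) above the separated molecules. Put as a shift, the barrier measured from the separated molecules goes up by 15.4 kcal/mol as free energy is used instead of electronic energy.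

B: Now the count. From where else can the barrier of two partners be taken?

A: The computation finds a 20.2 kcal/mol barrier in electronic energy above the complex of both partners. Between the two zeros, counting from the two partners' complex instead of the separate molecules puts 9.8 kcal/mol on the electronic barrier. For the same saddle point the free-energy figure is a 20.8 kcal/mol barrier in free energy above the two partners' complex.

B: And where does the step lead?

A: The step shows a reaction energy of 4.1 kcal/mol in electronic energy between the path's two minima (from the complex, not from the separated molecules). The potential approximates ωB97M-V in def2-TZVPD. The energy of the saddle point was lowered by three tenths of a kcal/mol, to agree with DFT on steps of this kind. Zero-point energy is not part of the electronic energies, while a hydrogen moves in this step. Not drawn is a hydrogen bond at all three points, from a hydrogen on nitrogen of the substrate to O6.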